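Notes to self, the aminopyrrole hydrogen shift. Reading the drawings: `C[n:8]1c(N)[cH:5][cH:3][cH:1]1` goes to `C[N:8]1C(N)=[C-:5][CH2:3][CH+:1]1`, and the partner case is `Nc1[cH:5][cH:3][cH:1][nH:8]1>>NC1=[C-:5][CH2:3][CH+:1][NH:8]1`. In both, H5 sits on C5, the ring carbon next to the carbon that bears the amino group. C5-H5 breaks and C3-H5 forms, with C5, H5 and C3 making a ring of three atoms at the transition state. The product as drawn carries a formal negative charge on C5 and a formal positive charge on C1. C1 is bonded directly to N8.

What is changed: the group on N8, methyl in one member and hydrogen in the other. N8 is neither C5 nor C3 and holds no bond to H5. It stands next to C1, the carbon drawn with the positive charge, on the far side of the ring from C5.

The forecaster reasoned that the group on N8 would do little for the negative end at C5. It reasoned that the positive charge at C1 should be taken up by the lone pair on N8. A methyl group should make that nitrogen a better donor than a hydrogen would, at the transition state and in the product alike. The forecaster held that any effect on the reactant would be spread over the whole ring and should count for less. It therefore expected the methyl member to have the lower barrier, with a small gap.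

Convention for the energies: barriers are counted from the minimum at the reactant end of the path; unless something else is named they are given in electronic energy, in the gas phase, at ωB97M-V/def2-TZVP//B3LYP-D3(BJ)/def2-SVP. On which member comes out where: the forecast that the methyl member would have the lower barrier holds: the barrier for the methyl member, 78.9 kcal/mol, is lower than that for the hydrogen member, 80.6 kcal/mol. At this level of theory, the barrier of the methyl member lies 1.7 kcal/mol below that of the hydrogen member. On the size of the gap: the forecast of 1.5 kcal/mol for the gap by which the methyl member would lie below the other came out 0.2 kcal/mol too small, which counts as a hit.

Now the transition states. For the wording, by bond order is meant the Wiberg bond order in the IAO basis, by charge the IAO charge, at B3LYP-D3(BJ)/def2-SVP. C3-H5 is the bond on the side of C1 and N8, and here C3-H5 stands at 70% of its change in bond order at the transition state of the methyl member, while C3-H5 stands at 71% of its change in bond order at the transition state of the hydrogen member. For the bond on the amino side, C5-H5 stands at 75% of its change in bond order at the transition state of the methyl member, and C5-H5 stands at 77% of its change in bond order at the transition state of the hydrogen member. Setting the members side by side, the calculation finds that the two members are about the same in the share of its change in bond order that C3-H5 has made, the share of its change in bond order that C5-H5 has made, the charge on H5, the charge on C5 and the charge on C3, all at the transition state. On position along the path, this level gives that the transition state is late in both members.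

Next, where the step ends: at this level the reaction energy in electronic energy between the minima at the two ends of the path at ωB97M-V/def2-TZVP//B3LYP-D3(BJ)/def2-SVP in the gas phase for the methyl member, 71.5 kcal/mol, is lower than that for the hydrogen member, 73.8 kcal/mol. What comes with the lower barrier in this pair?

In this pair the lower barrier at ωB97M-V/def2-TZVP goes with the lower reaction energy between the minima at the two ends of the path.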